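How far along its path does the saddle point of this step lie, and where does that place it among the steps of its class?

The molecule `CCOC(=O)[C:6](COC/[CH:7]=[CH:4]/[CH:9]=[CH2:2])=[CH2:3]` carries an ethyl ester group on C6, and C6 is double-bonded to C3, a methylene end that bears hydrogens alone. The remaining bond of C6 goes to a methylene group of the tether, which runs through an ether oxygen and a further methylene group to C7. C7 bears that tether and one hydrogen, and it is double-bonded to C4. C4 and C9 each bear one hydrogen and are joined by a single bond as drawn. C9 is double-bonded to C2, the other methylene end. The four carbons C7, C4, C9 and C2 make up the diene, and C6 and C3 make up the alkene, both within one molecule.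

The whole step, with labels on both sides, is `CCOC(=O)[C:6](COC/[CH:7]=[CH:4]/[CH:9]=[CH2:2])=[CH2:3]>>CCOC(=O)[C@:6]12COC[C@H:7]1[CH:4]=[CH:9][CH2:2][CH2:3]2`. The step drawn here, read from left to right, is an intramolecular Diels-Alder reaction.

Two bonds form: C2-C3 forms between the two methylene ends, and C7-C6 forms between the tethered end of the diene and the ester-bearing carbon of the alkene. The three former double bonds of the reactant give way as follows. C2-C9 drops to a single bond. C4-C7 drops to a single bond. C3-C6 drops to a single bond. C9-C4 rises to a double bond.

The product `CCOC(=O)[C@:6]12COC[C@H:7]1[CH:4]=[CH:9][CH2:2][CH2:3]2` holds a six-membered carbocycle of C6, C7, C4, C9, C2 and C3, whose one double bond lies between C4 and C9. A five-membered ring of C6, C7, the two tether methylene carbons and the ether oxygen shares the new bond C7-C6 with that carbocycle. C6 now bears the ester group, the tether, C7 and C3. C7 bears one hydrogen, the tether, C6 and C4. Both are stereocentres, with the relative configuration as drawn. The transition state of this step has the shape cis, with the ester carbonyl group s-cis to the reacting C3-C6 double bond.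

Energies are electronic, at B3LYP-D3(BJ)/def2-SVP in the gas phase, counted from the minimum at the reactant end of the path; how far a bond has come means the share made of its change in Wiberg bond order between the path's two ends. The barrier comes to 15.4 kcal/mol, the reaction energy to -37.6 kcal/mol. At the saddle point C2-C3 measures 2.13 Å (bond order 0.43) and C7-C6 measures 2.39 Å (bond order 0.25). At the saddle point the two forming bonds have come 34% of their way on the mean; its class, 166 steps computed alike, has a median of 35%, with eight of ten from 33% to 38%: this step lies at the lower edge of that span, within a point of its end. Up to a reaction energy of -36.3 kcal/mol, their median, these steps make up the more downhill half, with saddle points at a median of 34%; the other half at 37%: in this class the bonds have come less far at the saddle points of the more downhill steps; this step is of the more downhill half. Three classes, computed alike and ordered by their median reaction energies, each with that median and, behind it, the median of how far the bonds have come at its saddle points: this step's own class, 166 steps: -36.3 kcal/mol, 35%; 142 steps of the kind a loss of carbon dioxide from a beta-lactone ([2+2] cycloreversion to an alkene): -14.7 kcal/mol, 59%; 409 steps of the kind a retro-hetero-Diels-Alder loss of carbon dioxide from a 3,6-dihydro-2-pyranone to a diene: -0.4 kcal/mol, 53%. Eight of ten or more of the steps of this step's class keep within 3 points of its median; allow for as much on a next step of the class; less far the more downhill that next step is.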